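`C[Si](C)(C)O[CH2:1][C:2](=[O:6])[N-:5][Br:4]`

Notes on one step, for when I come back to it. On the left the reacting atoms form a short chain. C1 is a methylene carbon that carries the trimethylsilyloxy group through its oxygen, and it is bonded to the carbonyl carbon C2. C2 holds O6 as its carbonyl oxygen and is bonded to N5. N5 bears the formal negative charge and also the bromine Br4, and no hydrogen sits on it. The silicon and its three methyl groups take part in none of the drawn changes.

The reaction as drawn: `C[Si](C)(C)O[CH2:1][C:2](=[O:6])[N-:5][Br:4]>>C[Si](C)(C)O[CH2:1][N:5]=[C:2]=[O:6].[Br-:4]`.

As drawn, from left to right, this step is a Hofmann rearrangement of an N-haloamide anion to an isocyanate and a halide ion.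

Reading across the arrow: on the right N5 has C1 and C2 as neighbours, C2 is bonded to N5 and O6 and to no carbon, and bromine stands alone as bromide with the negative charge. So C1-N5 forms, C1-C2 breaks and N5-Br4 breaks: one bond forms and two break. C2-N5 rises to a double bond. Each of the three bonds that form or break touches C1 or N5, and C1 changes partner, from C2 on the left to N5 on the right.

Three things I want from the path: where the transition state lies, how high it stands, and how the bond changes are timed. For all that comes now, energies are given in electronic energy at B3LYP-D3(BJ)/ma-def2-SVP (with p functions on hydrogen) in a conductor-like polarizable continuum model of water, unless something else is named, and a barrier is counted from the minimum at the reactant end of the path; the geometries were optimised in that medium too. Also, bond orders are Wiberg bond orders in the IAO basis and charges are IAO charges.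

Where along the path does the transition state lie? The transition state comes at 35% of the stretch of the path in which the bonds change. Judged by how far the bond changes have come, the transition state is early.

Turning to C1 and N5, 35% into the stretch of the path in which the bonds change, the electronic energy at B3LYP-D3(BJ)/ma-def2-SVP (with p functions on hydrogen) in a conductor-like polarizable continuum model of water stands at 12.3 kcal/mol above the minimum at the reactant end of the path; C1-N5 is 2.19 Å long (bond order 0.19), C1-C2 is 1.76 Å long (0.56), N5-Br4 is 2.53 Å long (0.34).

How high is the climb? The calculation has a barrier in electronic energy above the minimum at the reactant end of the path at B3LYP-D3(BJ)/ma-def2-SVP (with p functions on hydrogen) in a conductor-like polarizable continuum model of water that comes to 12.3 kcal/mol. Beside it stands a barrier in electronic energy above the minimum at the reactant end of the path at ωB97M-V/def2-TZVP//B3LYP-D3(BJ)/ma-def2-SVP (with p functions on hydrogen) in a conductor-like polarizable continuum model of water that comes to 17.9 kcal/mol.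

Do the changes at N5 run together or one after the other? Along the path C1-N5 lags behind N5-Br4. Along the path C1-N5 lags behind C1-C2. Along the path the bonds change in one stage. Bond by bond, N5-Br4 is half changed at 30% of the stretch of the path in which the bonds change, C1-C2 is half changed at 40% of that stretch, and C1-N5 is half changed at 65% of that stretch.

Where do C1-N5, C1-C2 and N5-Br4 stand further on? 75% into the stretch of the path in which the bonds change, the electronic energy at B3LYP-D3(BJ)/ma-def2-SVP (with p functions on hydrogen) in a conductor-like polarizable continuum model of water stands at 12.7 kcal/mol below the minimum at the reactant end of the path; C1-N5 is 1.81 Å long (bond order 0.61), C1-C2 is 2.14 Å long (0.11), N5-Br4 is 2.99 Å long (0.01).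

The point at 75% of that stretch is not the path's end: its energy stands 33.7 kcal/mol above the minimum at the product end of the path.

For the whole path, the calculation gives a reaction energy in electronic energy between the minima at the two ends of the path at B3LYP-D3(BJ)/ma-def2-SVP (with p functions on hydrogen) in a conductor-like polarizable continuum model of water that comes to -46.4 kcal/mol.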